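What bonds does the step `C1CC1[N+:8](=[CH2:9])[O-:4].C[CH:7]=[S:5]>>C[C@@H:7]1[O:4][N:8](C2CC2)[CH2:9][S:5]1` make and change, and what is its reaction energy? The ring in which the bonds change has five atoms, in the order C7, O4, N8, C9, S5. As drawn, from left to right, this step is a 1,3-dipolar cycloaddition of a nitrone to a thiocarbonyl group. The left side holds two molecules. In the nitrone `C1CC1[N+:8](=[CH2:9])[O-:4]`, N8 bears a positive formal charge and a cyclopropyl group, O4 bears a negative formal charge, and C9 is a methylene end double-bonded to N8. In the thiocarbonyl compound `C[CH:7]=[S:5]`, C7 bears a methyl group and a hydrogen and is double-bonded to S5. The right side holds one uncharged molecule, `C[C@@H:7]1[O:4][N:8](C2CC2)[CH2:9][S:5]1`, with C7 as a stereocentre drawn in a single configuration. Two bonds form: C9-S5 joins the methylene end of the nitrone to sulfur, and O4-C7 joins the nitrone oxygen to the thiocarbonyl carbon. C9-N8 drops to a single bond, and S5-C7 drops to a single bond. The formal charges on N8 and O4 are gone. The two reaction energies told here are taken between the separate, relaxed molecules of the two sides, as the product side's energy less the reactant side's; the class is one in which two molecules become one; everything here is at B3LYP-D3(BJ)/def2-SVP in the gas phase, the geometries and harmonic frequencies too; free energies are for ideal gases at 298.15 K, each species at 1 atm. The correction of this step is +16.8 kcal/mol: its reaction energy is -30.8 kcal/mol in electronic energy and -14.0 kcal/mol in free energy. Two molecules end as one, so free motion has turned into vibration: the entropy term alone comes to +13.9 kcal/mol; the remaining +2.9 kcal/mol of the correction comes from zero-point energy and thermal enthalpy. Over 22,021 computed steps of every class in which two molecules become one (up to 28 non-hydrogen atoms), the corrections have their median at +18.1 kcal/mol; +16.1 kcal/mol to +19.7 kcal/mol holds four in five; without a class to go by, the estimate is the electronic reaction energy plus 18.1 kcal/mol, give or take 2.0 kcal/mol. The margin is too narrow for some kinds of joining, though, whose correction is only about 15 kcal/mol. Narrowed to this class (40 counted steps) the median correction is +16.9 kcal/mol and four in five fall between +15.8 kcal/mol and +17.7 kcal/mol; the step told here stands inside that range. Knowing the class sharpens the estimate: add 16.9 kcal/mol to the electronic reaction energy of a further step to reach the one in free energy, margin 1.1 kcal/mol, that range's farthest reach from its median; a margin here is on the correction alone, not on the reaction energy's own accuracy. This step by the coarser rule: -12.7 kcal/mol, against -14.0 kcal/mol from the calculation, a gap of 1.3 kcal/mol, inside that rule's margin of 2.0 kcal/mol. The class's rule on this step: -30.8 kcal/mol plus 16.9 kcal/mol gives -13.9 kcal/mol, 0.1 kcal/mol from the computed -14.0 kcal/mol, inside the class's margin of 1.1 kcal/mol; the nearer estimate is the class's.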